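`C/[CH:9]=[CH:10]/Cl.Clc1ccc([C:7](=[O:6])[O:3][OH:2])cc1>>C[C@H:9]1[C@H:10](Cl)[O:2]1.Clc1ccc([C:7]([OH:6])=[O:3])cc1`

`C/[CH:9]=[CH:10]/CO.Clc1ccc([C:7](=[O:6])[O:3][OH:2])cc1>>C[C@@H:9]1[C@@H:10](CO)[O:2]1.Clc1ccc([C:7]([OH:6])=[O:3])cc1`

The two reactions drawn here belong to one class: read from left to right, each is an epoxidation of an alkene by a peracid (the Prilezhaev reaction).

Same in both: the oxidant, a peracid whose benzene ring carries a chlorine para to the carbon C7. C7 has a double bond to O6 and a single bond to O3; O3 is bonded to O2, and O2 to H2. Also the same: the alkene core, C9 double-bonded to C10, with a methyl group on C9 and the two alkene substituents trans across the double bond.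

The bond changes are shared too. C9-O2 and C10-O2 form, which puts O2 on the alkene carbons. O2-O3 breaks and O2-H2 breaks. H2-O6 forms, placing the hydrogen on the old carbonyl oxygen. C9-C10 drops to a single bond, O3-C7 rises to a double bond, and C7-O6 drops to a single bond.

One group differs, the one on C10: a chlorine atom in the chloro member, a hydroxymethyl group in the hydroxymethyl member. C10 is a reacting atom, taking a new bond to O2, and the changed group stands directly on it. In the hydroxymethyl member, the carbon of the group is the atom bonded to C10, and the hydroxyl sits on that carbon.

Each reaction gives an epoxide, with O2 bridging C9 and C10, plus para-chlorobenzoic acid. The epoxide ring has three atoms.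

All barriers here come from one level, B3LYP-D3(BJ)/def2-SVP, in the gas phase; the zero of both barriers is the separated molecules; one set of geometries, from B3LYP-D3(BJ)/def2-SVP, serves both kinds of energy, and the harmonic frequencies come from there too; at 1.0 kcal/mol or less a gap counts as too close to call; a zero-point-corrected energy holds the electronic energy and the zero-point energy of the harmonic vibrations.

In electronic energy one finds a barrier of 12.9 kcal/mol for the chloro member and of 5.7 kcal/mol for the hydroxymethyl member: the two lie 7.2 kcal/mol apart, and the hydroxymethyl member has the lower barrier.

The barriers in the zero-point-corrected energy are 12.6 kcal/mol for the chloro member and 5.7 kcal/mol for the hydroxymethyl member; the gap is 6.9 kcal/mol, and the lower barrier is the hydroxymethyl member's.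

The chloro member's barrier moves by -0.3 kcal/mol from electronic energy to the zero-point-corrected energy, the hydroxymethyl member's by 0.0 kcal/mol: the gap (the hydroxymethyl member's barrier less the chloro member's) goes from -7.2 kcal/mol to -6.9 kcal/mol and so moves by 0.3 kcal/mol.

Among 551 counted pairs that 404 reactions of the class form, a single barrier moves by a median of 0.2 kcal/mol, the gap of a pair by a median of 0.1 kcal/mol, signs left aside; eight of ten gaps keep within 0.3 kcal/mol; 390 of the pairs have a gap that is called in electronic energy: in the zero-point-corrected energy the order is kept in 380 of these, turned round in none and too close to call in 10; this pair is one of those counted.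

With a further pair of the class in view, take the gap in electronic energy as the estimate of the gap in the zero-point-corrected energy, usually to within 0.3 kcal/mol; the barriers themselves move at least twice as far: 0.2 kcal/mol in the median against 0.1 kcal/mol; the 0.3 kcal/mol comes from the spread of the gaps' moves and holds nothing of the error of the harmonic treatment.

For this pair the gap's move is 0.3 kcal/mol: within the 0.3 kcal/mol of eight in ten; the hydroxymethyl member has the lower barrier in electronic energy and in the zero-point-corrected energy alike: the order holds.

How often such an estimate holds was counted on some computed cases of the class; for further cases it may hold less often.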